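A student asks: when `[O-][N+]#CCl` meets `CO/C=C/[N+](=O)[O-]`, which end of the first molecule goes to which alkene carbon, and how high are the two barriers?

Let us begin with what the drawings show. In `Cl[C:4]#[N+:7][O-:8]` the chlorine sits on C4, C4 is bound to N7, and N7 carries O8, with a formal plus charge on N7 and a formal minus charge on O8. In `CO/[CH:9]=[CH:1]/[N+](=O)[O-]` the double bond joins C9 and C1. C9 carries the methoxy group and a hydrogen, C1 carries the nitro group and a hydrogen, and the two groups stand trans across the double bond. Each alkene carbon has one substituent and the two substituents differ, so the two ways of joining the partners give different products.

That is the fork. On the nitro-bearing carbon at carbon path the new bonds are C4-C1 and O8-C9: `Cl[C:4]#[N+:7][O-:8].CO/[CH:9]=[CH:1]/[N+](=O)[O-]>>CO[C@@H:9]1[O:8][N:7]=[C:4](Cl)[C@H:1]1[N+](=O)[O-]`. On the nitro-bearing carbon at oxygen path the new bonds are C4-C9 and O8-C1: `Cl[C:4]#[N+:7][O-:8].CO/[CH:9]=[CH:1]/[N+](=O)[O-]>>CO[C@H:9]1[C:4](Cl)=[N:7][O:8][C@@H:1]1[N+](=O)[O-]`. The names say which atom of the first molecule ends up on the carbon that holds the nitro group. Either way two bonds form, the alkene bond drops to a single bond, the C4-N7 triple bond drops to a double bond, and the drawn product holds a five-membered ring.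

What would one expect from the structures alone? The forecaster reasoned that the chlorine and the positive nitrogen would leave C4 short of electrons and make it the electrophilic end of the dipole, and that O8 would be the nucleophilic end. It reasoned that the methoxy group would push density through the double bond onto C1, which should make C1 the place for an electrophile. It argued that the nitro group would pull density out of the double bond and leave C9 as the place for a nucleophile. Both substituents should then pair C4 with C1 and O8 with C9. The forecaster reasoned that the methoxy oxygen would ease the partial positive charge expected on C9. The forecaster thought that the rival pairing would fight both substituents at once. The forecaster expected that the nitro-bearing carbon at carbon path would have the lower barrier, and that the gap between the two barriers would be clear.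

Now the heights. The level is ωB97M-V/def2-TZVP//B3LYP-D3(BJ)/def2-SVP in the gas phase and the energies are given in electronic energy, unless something else is named; a barrier is counted from the separated molecules. Take the ranking of the two paths: the blind forecast that the nitro-bearing carbon at carbon path would have the lower barrier holds: the barrier in electronic energy above the separated molecules at ωB97M-V/def2-TZVP//B3LYP-D3(BJ)/def2-SVP in the gas phase on the nitro-bearing carbon at oxygen path, 13.7 kcal/mol, is higher than that on the nitro-bearing carbon at carbon path, 8.4 kcal/mol. The blind forecast of 5.0 kcal/mol for the gap by which the nitro-bearing carbon at carbon path would lie below the other, both barriers taken in electronic energy above the separated molecules at ωB97M-V/def2-TZVP//B3LYP-D3(BJ)/def2-SVP in the gas phase, came out 0.3 kcal/mol too small, which counts as a hit. In the calculation, the barrier in electronic energy above the separated molecules at ωB97M-V/def2-TZVP//B3LYP-D3(BJ)/def2-SVP in the gas phase of the nitro-bearing carbon at carbon path lies 5.3 kcal/mol below that of the nitro-bearing carbon at oxygen path. The nitro-bearing carbon at carbon path is favoured over the nitro-bearing carbon at oxygen path, of the paths computed. Beside these stands a second pair of barriers: the barrier in electronic energy above the separated molecules at B3LYP-D3(BJ)/def2-SVP in the gas phase on the nitro-bearing carbon at oxygen path, 8.7 kcal/mol, is higher than that on the nitro-bearing carbon at carbon path, 3.6 kcal/mol. Turning to the two products, the calculation has it that the reaction energy in electronic energy between the separate, relaxed molecules of the two sides at ωB97M-V/def2-TZVP//B3LYP-D3(BJ)/def2-SVP in the gas phase on the nitro-bearing carbon at carbon path, -56.6 kcal/mol, is lower than that on the nitro-bearing carbon at oxygen path, -51.4 kcal/mol.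

What do the two transition states look like? In each path the reacting atoms form a ring of five atoms at the transition state. For the bonds and the charges, bond orders are Wiberg bond orders in the IAO basis and charges are IAO charges, at B3LYP-D3(BJ)/def2-SVP. The transition state is early in both paths. Take the new bonds one path at a time. C4-C1 stands at 25% of its change in bond order at the transition state of the nitro-bearing carbon at carbon path, and O8-C9 stands at 19% of its change in bond order. C4-C9 stands at 35% of its change in bond order at the transition state of the nitro-bearing carbon at oxygen path, and O8-C1 stands at 21% of its change in bond order.

Now the charges on the reacting atoms, beginning with the carbon of the first molecule. The charge on C4 at the transition state of the nitro-bearing carbon at oxygen path, -0.05 e, and that at the transition state of the nitro-bearing carbon at carbon path, -0.05 e, are about the same. The alkene carbons carry -0.17 e on C1 at the transition state of the nitro-bearing carbon at carbon path and 0.13 e on C9. Turning to the other path, the alkene carbons carry -0.14 e on C1 at the transition state of the nitro-bearing carbon at oxygen path and 0.08 e on C9. That leaves O8. The charge on O8 at the transition state of the nitro-bearing carbon at carbon path, -0.35 e, is more negative than that at the transition state of the nitro-bearing carbon at oxygen path, -0.28 e. How does the charge on O8 line up with the barrier in this pair?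

In this pair the lower barrier in electronic energy above the separated molecules at ωB97M-V/def2-TZVP//B3LYP-D3(BJ)/def2-SVP in the gas phase goes with the more negative charge on O8 at the transition state.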